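`Clc1cccc([C:3]2=[CH:4][CH2:1][C:6](=[O:8])[CH2:2]2)c1`

Bonds to break, C1-C6 and C2-C6, and none to make between atoms that start apart: `Clc1cccc([C:3]2=[CH:4][CH2:1][C:6](=[O:8])[CH2:2]2)c1>>[O+:8]#[C-:6].Clc1cccc([C:3]([CH:4]=[CH2:1])=[CH2:2])c1`. The step drawn here, read from left to right, is a cheletropic loss of carbon monoxide from a cyclic ketone to a diene. The reactant is a ketone with a five-membered ring: C6 carries the carbonyl oxygen O8 and is flanked by the methylene carbons C1 and C2, while the other two ring atoms, C3 and C4, share the ring's double bond. C4 bears one hydrogen. C3 bears the aryl group, a phenyl ring with chlorine meta to the point of attachment. C6 and O8 leave as carbon monoxide, drawn with a formal plus on oxygen and a formal minus on carbon. C6-O8, a double bond in the ketone, is a triple bond in that product. The other product is the open chain C1, C4, C3, C2, a diene with the aryl group on C3, one of its two inner carbons. C1-C4 rises to a double bond. C3-C2 rises to a double bond. C4-C3 drops to a single bond. C1 and C2 are the two ends of the diene. Each barrier stands above the reactant at its lowest located minimum; every structure stays as optimised in the gas phase; a solvent model changes the energy alone; barriers are told in electronic energy, at B3LYP-D3(BJ)/def2-SVP. For this step a barrier of 54.6 kcal/mol in the gas phase stands beside one of 57.0 kcal/mol in a conductor-like polarizable continuum model of acetonitrile; the shift with the change of medium is +2.4 kcal/mol. Looking at all 453 counted steps of this class, a median shift of +1.9 kcal/mol is found, and a span of +1.0 kcal/mol to +2.4 kcal/mol for eight of ten; this step, itself counted, lies at the upper edge of that span. Turning to a further step of this class, the barrier in the conductor-like model of acetonitrile is estimated as the one in the gas phase plus 1.9 kcal/mol, in most cases within 0.9 kcal/mol, the span's greatest distance from the median; the margin is on the shift alone, not on how true the continuum model is. With this step's own numbers the rule reads 54.6 kcal/mol plus 1.9 kcal/mol, or 56.5 kcal/mol; computed in the conductor-like model of acetonitrile, the barrier is 57.0 kcal/mol, a distance of 0.5 kcal/mol, inside the margin; the barrier in the gas phase, left as it is, lies 2.4 kcal/mol from the value computed in the conductor-like model of acetonitrile.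

How often such an estimate holds was counted on some computed cases of the class; for further cases it may hold less often.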